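`FC(F)(F)[N:3]1[C:10](c2ccccc2)=[CH:8][C:6](=[O:2])[C:4]1=[O:1]`

Let us read the drawing first. N3 carries a trifluoromethyl group, and C10, its neighbour, carries a phenyl group. C4 bears O1 and C6 bears O2, so two carbonyl carbons sit side by side, and C8 carries one hydrogen. The ring has five members. We write the step on the board: `FC(F)(F)[N:3]1[C:10](c2ccccc2)=[CH:8][C:6](=[O:2])[C:4]1=[O:1]>>FC(F)(F)/[N:3]=[C:10](\c1ccccc1)[CH:8]=[C:6]=[O:2].[C-:4]#[O+:1]`. As drawn, from left to right, this step is a loss of carbon monoxide from a pyrrole-2,3-dione to an imidoylketene.

On the right of the arrow we can read off what the drawing demands. Two bonds break, N3-C4 and C4-C6, and C4 leaves with O1. N3-C10 rises to a double bond, C6-C8 rises to a double bond, C4-O1 rises to a triple bond, and C8-C10 drops to a single bond.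

Now the structures invite some reasoning. The forecaster reasoned that a bond between two carbonyl carbons should be weak, so C4-C6 should stretch first. The forecaster thought that N3-C4 should keep some amide-type delocalization and break later. From the structures one would expect a transition state with C4-C6 largely gone and N3-C4 only beginning to break. The forecaster pictured a path in two stages, with N3-C4 parting in the second. The forecaster concluded that the transition state should sit centrally on the way. The forecaster judged that dione rings of this kind should need heating, and it guessed a barrier from that.

Now we walk the path from the reactant end. Unless something else is named, an energy here is an electronic energy at B3LYP-D3(BJ)/def2-SVP in the gas phase, and a barrier is counted from the minimum at the reactant end of the path. Charges are IAO charges and bond orders are Wiberg bond orders in the IAO basis.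

Our eyes go to C4, tied to N3 and to C6. 1% into the stretch of the path in which the bonds change, the electronic energy at B3LYP-D3(BJ)/def2-SVP in the gas phase stands at 7.3 kcal/mol above the minimum at the reactant end of the path; N3-C4 is 1.51 Å long (bond order 0.94), C4-C6 is 1.62 Å long (0.83).

Do N3-C4 and C4-C6 move together, or does one run ahead of the other? The blind forecast that C4-C6 would change before N3-C4 along the path does not hold: along the path C4-C6 lags behind N3-C4. N3-C4 reaches half of its change at 31% of the stretch of the path in which the bonds change, and C4-C6 reaches half of its change at 47% of that stretch.

On the shape of the path, the blind forecast that the path would run in two stages does not hold: the path has a single stage.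

Where does the transition state lie? The transition state comes at 56% of the stretch of the path in which the bonds change. The blind forecast that the transition state would be central does not hold: the two breaking bonds have made 71% of their change in bond order at the transition state, on average: by that measure (under 40% early, over 60% late) it is late; where it lies on the way, in per cent of the stretch, is another measure.

For the height of the climb we have a barrier of 33.5 kcal/mol in electronic energy above the minimum at the reactant end of the path at ωB97M-V/def2-TZVP//B3LYP-D3(BJ)/def2-SVP in the gas phase. Beside it stands a barrier of 35.7 kcal/mol in electronic energy above the minimum at the reactant end of the path at B3LYP-D3(BJ)/def2-SVP in the gas phase. The blind forecast of 30.0 kcal/mol for the barrier in electronic energy above the minimum at the reactant end of the path at B3LYP-D3(BJ)/def2-SVP in the gas phase came out 5.7 kcal/mol too low.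

Then we look again at C4, between N3 and C6. 76% into the stretch of the path in which the bonds change, the electronic energy at B3LYP-D3(BJ)/def2-SVP in the gas phase stands at 34.1 kcal/mol above the minimum at the reactant end of the path; N3-C4 is 2.38 Å long (bond order 0.13), C4-C6 is 2.42 Å long (0.13).

At 76% of that stretch the path is not yet at its end: the energy there lies 7.9 kcal/mol above the minimum at the product end of the path. The calculation gives a 26.2 kcal/mol reaction energy in electronic energy between the minima at the two ends of the path at B3LYP-D3(BJ)/def2-SVP in the gas phase. B3LYP-D3(BJ)/def2-SVP puts this step's reaction energy too high: on the same geometries ωB97M-V/def2-TZVP gives +16.8 kcal/mol.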